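`C=C/[CH:1]=[CH:3]\[CH:9]=[CH:4]/[CH2:5]c1cccc([N+](=O)[O-])c1`

The question is how H5 moves from C5 to C1 in `C=C/[CH:1]=[CH:3]\[CH:9]=[CH:4]/[CH2:5]c1cccc([N+](=O)[O-])c1`, how high the barrier to that move is, and where the step ends.

C5 is a methylene carbon that bears the nitrophenyl group and is bonded to C4, which is double-bonded to C9. C1 carries a vinyl group and is double-bonded to C3. C3 and C9 are singly bonded, so C1, C3, C9, C4 and C5 make one chain. H5-C1 forms and H5-C5 breaks. C5-C4 and C9-C3 rise to double bonds, while C4-C9 and C3-C1 drop to single bonds.

From the structures the forecaster reasoned that the nitrophenyl group should weaken the departing bond, since radical- or anion-like character at C5 would spread into the ring. The forecaster argued that the new double bonds would be conjugated through to the ring; it judged the step downhill on those grounds. The forecaster concluded that the barrier should fall under that of an unsubstituted shift. The forecaster thought that a downhill step should have a somewhat early transition state. It reasoned that H5 should stay closer to C5 than to C1, with the breaking bond ahead of the forming one.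

The path runs from H5-C5 at 1.10 Å at the reactant end of the path to H5-C1 at 1.11 Å at the product end of the path. The optimised saddle point, with a single imaginary frequency of 1509i cm-1, has 1.48 Å for H5-C1 and 1.42 Å for H5-C5 at the transition state. The forecast of 1.48 Å for H5-C1 is exactly the calculated value and counts as a hit. For the breaking bond, the forecast of 1.40 Å for H5-C5 is 0.02 Å shorter than the calculated value and counts as a hit.

How far has each bond changed there? By bond order is meant the Wiberg bond order in the IAO basis, by charge the IAO charge, at B3LYP-D3(BJ)/def2-SVP. The saddle point has H5-C1 with a bond order of 0.42 at the transition state and H5-C5 with a bond order of 0.46. Along the carbon chain stand C5-C4 with a bond order of 1.34 and C9-C3 with a bond order of 1.49. Beside these come C4-C9 with a bond order of 1.43 and C3-C1 with a bond order of 1.31. H5-C1 has made 45% of its change in bond order, and H5-C5 has made 50% of its change in bond order. The blind forecast that H5-C5 would be further along than H5-C1 at the transition state stays open: the calculation does not settle it. Along the path H5-C5 and H5-C1 change together, and the path has a single stage. On average the two forming and breaking bonds stand at 47% of their change in bond order at the transition state, and this is a central transition state.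

Now the height of the climb. Energies are given in electronic energy with zero-point energy at ωB97M-V/def2-TZVP//B3LYP-D3(BJ)/def2-SVP in the gas phase, unless something else is named, and a barrier is counted from the reactant at its lowest located minimum. The calculation gives a barrier in electronic energy with zero-point energy above the reactant at its lowest located minimum at ωB97M-V/def2-TZVP//B3LYP-D3(BJ)/def2-SVP in the gas phase that comes to 35.7 kcal/mol. The blind forecast of 29.0 kcal/mol for the barrier in electronic energy with zero-point energy above the reactant at its lowest located minimum at ωB97M-V/def2-TZVP//B3LYP-D3(BJ)/def2-SVP in the gas phase lies 6.7 kcal/mol under the calculated value. The step ends with a reaction energy in electronic energy with zero-point energy between the separate, relaxed molecules of the two sides at ωB97M-V/def2-TZVP//B3LYP-D3(BJ)/def2-SVP in the gas phase that comes to 0.5 kcal/mol.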